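`COC(=O)[C@@H:1]([CH3:8])[O:6][C:5](SC)=[S:2]>>COC(=O)[CH:1]=[CH2:8].CS[C:5](=[O:6])[SH:2]`

`CS[C:5](=[S:2])[O:6][C@H:1](C#N)[CH3:8]>>CS[C:5]([SH:2])=[O:6].N#C[CH:1]=[CH2:8]`

Taken from left to right as drawn, each of the two reactions is a Chugaev elimination.

One change separates the two: the 1-(methoxycarbonyl)ethyl member carries an ester group on C1 where the 1-cyanoethyl member carries a cyano group. Left-hand side, both members: one molecule, a xanthate, with O6 joining C1 to C5. C5 is double-bonded to S2 and also holds a methylthio group, while C1 holds a methyl carbon, C8, that carries H8. Right-hand side, both members: two molecules. One is an alkene, methyl acrylate for the 1-(methoxycarbonyl)ethyl member and acrylonitrile for the 1-cyanoethyl member. The other is one and the same molecule for both members, with O6 now a carbonyl oxygen on C5 and the former H8 now on S2. Bond changes, alike in both members: H8-S2 forms, while H8-C8 and C1-O6 break. C8-C1 rises to a double bond, O6-C5 rises to a double bond, and C5-S2 drops to a single bond. The changed group sits directly on C1, an atom whose bonds change. On the left-hand side C1 is the carbon holding O6; on the right-hand side it is the alkene carbon bonded to C8.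

Both reaction energies are defined alike: the difference between the separate, relaxed molecules of the two sides, with the left-hand side subtracted; lower means more negative or less positive, and a lower member is named only where the two differ by more than 1.0 kcal/mol; the four reaction energies are computed at B3LYP-D3(BJ)/def2-SVP for the gas phase; the same structures, optimised at B3LYP-D3(BJ)/def2-SVP, are used for both kinds of energy, and the harmonic frequencies come from that level; each free energy is that of ideal gases at 1 atm and 298.15 K; two product molecules have more free motion than the one reactant had, and only the free energy counts that gain of entropy.

The 1-(methoxycarbonyl)ethyl member has a reaction energy of 13.6 kcal/mol in electronic energy, the 1-cyanoethyl member one of 9.9 kcal/mol; the 1-cyanoethyl member's reaction energy is the lower of the two, by 3.7 kcal/mol.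

The reaction energies in free energy are -3.6 kcal/mol (the 1-(methoxycarbonyl)ethyl member) and -6.9 kcal/mol (the 1-cyanoethyl member): the 1-cyanoethyl member is lower in reaction energy by 3.3 kcal/mol.

Run the 1-cyanoethyl member's reaction forwards and the 1-(methoxycarbonyl)ethyl member's backwards, on paper: the energy of that exchange is the 1-cyanoethyl member's reaction energy less the 1-(methoxycarbonyl)ethyl member's.

The step from electronic energy to free energy changes the reaction energy of the 1-(methoxycarbonyl)ethyl member by -17.2 kcal/mol and that of the 1-cyanoethyl member by -16.8 kcal/mol; the difference reads -3.7 kcal/mol in electronic energy and -3.3 kcal/mol in free energy and so changes by 0.4 kcal/mol.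

For this class the count runs over 124 pairs, which draw on 141 reactions: the median shift of a reaction energy is 18.4 kcal/mol in size, the median change of a difference 0.6 kcal/mol; eight in ten differences change by 1.0 kcal/mol or less; 96 pairs can be ranked in electronic energy, and in free energy the ranking is unchanged in 85, reversed in none and lost, as too close, in 11; this pair is one of the pairs counted for the class.

In the case of one more pair from this class, the difference in free energy can be put equal to the one in electronic energy, a rule that is off by 1.0 kcal/mol or less eight times out of ten; in 85 of the 96 ranked pairs the lower member stays the same; for a single reaction energy the median shift is 18.4 kcal/mol: at least twice a difference's 0.6 kcal/mol; the accuracy of the harmonic treatment is not what these counts test.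

In this pair the difference changes by 0.4 kcal/mol, within the rule's 1.0 kcal/mol; in electronic energy as in free energy, the lower reaction energy belongs to the 1-cyanoethyl member.

How often such an estimate holds was counted on some computed cases of the class; for further cases it may hold less often.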